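The bonds to make and break, named by their atom labels, come straight off the drawn reaction: `[CH2:6]=[N+:7]=[N-:4].CO/[CH:1]=[CH:2]/C>>CO[C@@H:1]1[N:4]=[N:7][CH2:6][C@H:2]1C`. The step drawn here, read from left to right, is a 1,3-dipolar cycloaddition of a diazo compound to an alkene. On the left stand two molecules. One is diazomethane, a chain of C6, N7 and N4, with two hydrogens on C6, a formal plus charge on N7 and a formal minus charge on N4. The other is an alkene, C1 and C2 joined by a double bond, with a methoxy group and one hydrogen on C1, a methyl group and one hydrogen on C2, and those two groups trans across the double bond. On the right stands one uncharged molecule, a five-membered ring of C1, N4, N7, C6 and C2 with a double bond between its two nitrogens. C6-C2 is a new bond. N4-C1 is a new bond. C6-N7 drops to a single bond. C2-C1 drops to a single bond. None of the drawn bonds is gone outright. C1 and C2 are both drawn as stereocentres in the product. Both levels are run on one set of geometries, from B3LYP-D3(BJ)/def2-SVP; a reaction energy is the difference between the separate, relaxed molecules of the two sides; the energies are electronic, in the gas phase. From B3LYP-D3(BJ)/def2-SVP to B3LYP-D3(BJ)/def2-TZVP this step's reaction energy goes from -31.5 kcal/mol to -27.8 kcal/mol, a shift of +3.7 kcal/mol. Over 719 counted steps of this class, the same change of level shifts the reaction energy by +4.7 kcal/mol in the median, by +3.8 kcal/mol to +6.3 kcal/mol in eight of ten; this step is among those counted and lies under that span. As to a further step of the class, the reaction energy at B3LYP-D3(BJ)/def2-TZVP is estimated as the one at B3LYP-D3(BJ)/def2-SVP plus 4.7 kcal/mol, with a margin of 1.6 kcal/mol (how far that span reaches from its median); that margin is on the change of level alone. Worked on this step, -31.5 kcal/mol plus 4.7 kcal/mol makes -26.8 kcal/mol; the value computed at B3LYP-D3(BJ)/def2-TZVP is -27.8 kcal/mol, a gap of 1.0 kcal/mol, inside the margin; a step beyond the span's end nearer the median can still lie inside the margin, which is the span's longer side. B3LYP-D3(BJ)/def2-TZVP puts this step's reaction energy too high: on the same geometries ωB97M-V/def2-TZVP gives -37.8 kcal/mol.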